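The groups at the reacting atoms come straight off the drawing: `C[Si](C)(C)C[C:8]1=[CH:2][C@@H:6](C)[C:7](=[O:9])[CH2:4]1>>C[Si](C)(C)C[C:8](/[CH:2]=[CH:6]\C)=[CH2:4].[C-:7]#[O+:9]`. As drawn, from left to right, this step is a cheletropic loss of carbon monoxide from a cyclic ketone to a diene. The ketone is a five-membered ring of C8, C2, C6, C7 and C4. C7 is the carbonyl carbon, with O9 on it, and its two ring neighbours are C6 and C4. C6 is a stereocentre and bears one methyl group and one hydrogen. C4 is a ring methylene with two hydrogens. The ring's carbon-carbon double bond is C8-C2. C2 bears one hydrogen and is joined to C6. C8 bears no hydrogen; it carries the substituent, a trimethylsilylmethyl group, which is a methylene joined to a silicon atom with three methyl groups. C8 is also joined to C4. No bond in the silyl substituent changes.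

Now the bonds. C6-C7 breaks and C4-C7 breaks, so C7 leaves the ring with O9 and keeps neither carbon neighbour. That makes two bonds that break, and none is drawn as forming. C6-C2 rises to a double bond, C8-C4 rises to a double bond, and C2-C8 drops to a single bond. C7-O9 is drawn as a double bond in the ketone and as a triple bond in carbon monoxide, with a formal minus charge on C7 and a formal plus charge on O9. In the open-chain diene, C4 is a terminal methylene, C8 keeps the silyl substituent, and C6 is no longer a stereocentre: it bears its methyl group and hydrogen on a double bond drawn Z.

Counted from the reactant at its lowest located minimum: electronic energies, gas phase, geometries from B3LYP-D3(BJ)/def2-SVP throughout. This step's barrier is 55.4 kcal/mol at B3LYP-D3(BJ)/def2-SVP and 52.4 kcal/mol at B3LYP-D3(BJ)/def2-TZVP: it moves by -3.0 kcal/mol. Of its class 378 steps are computed alike: for them that move has a median of -3.5 kcal/mol, and eight of ten lie between -4.0 kcal/mol and -2.7 kcal/mol: this step lies inside that span. A next step of this class computed alike: its barrier at B3LYP-D3(BJ)/def2-SVP plus the class's median, give or take 0.8 kcal/mol, is what to expect at B3LYP-D3(BJ)/def2-TZVP: it held in eight of ten or more of these steps. On this step itself 55.4 kcal/mol with the median added gives 51.9 kcal/mol, 0.5 kcal/mol from the 52.4 kcal/mol at B3LYP-D3(BJ)/def2-TZVP: within that allowance.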